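`C[CH2:9][CH3:3].N/[CH:2]=[CH:8]/N`

How high is the barrier when propane hands two hydrogens to a diamino alkene, and what margin do I keep on a further step of this sort?

The ring of atoms in which the bonds change has six members at the saddle point, C9, H9, C8, C2, H3 and C3 in turn, and the reaction as drawn is `C[CH2:9][CH3:3].N/[CH:2]=[CH:8]/N>>C[CH:9]=[CH2:3].N[CH2:2][CH2:8]N`. In this step two carbon-hydrogen bonds form, two carbon-hydrogen bonds break, a carbon-carbon single bond becomes a double bond and a carbon-carbon double bond becomes a single bond; the steps of its class, steps that start from two molecules, taken from a public data set and computed anew, all share this pattern of bonds between the same elements. Of a structure only the changing bonds, and which of them have an atom in common, decide on membership; 10 non-hydrogen atoms is the largest member's size.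

Now let us read the two molecules one at a time. `C[CH2:9][CH3:3]` is propane, a chain of three carbons: C9 is the middle carbon, bearing H9, one further hydrogen and a methyl group, and C3 is an end carbon, bearing H3 and two further hydrogens. `N/[CH:2]=[CH:8]/N` is 1,2-diaminoethene: C2 and C8 are joined by a double bond, each bears one amino group and one hydrogen, and the two amino groups are drawn trans.

On one side of the ring, C9-H9 breaks and H9-C8 forms. On the other side, C3-H3 breaks and H3-C2 forms. C9-C3 rises to a double bond, and C8-C2 drops to a single bond. The products are propene, with its new double bond between C9 and C3, and 1,2-diaminoethane, in which C2 and C8 each now bear an amino group and two hydrogens.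

B3LYP-D3(BJ)/def2-SVP for energies, geometries and harmonic frequencies alike, ideal gases at 298.15 K and 1 atm each; in this class two molecules meet at the saddle point, and barriers count from the separated molecules. To reach a free energy of activation the electronic barrier is corrected for zero-point energy, for thermal enthalpy and, through minus the temperature times its change, for entropy. A correction of +7.9 kcal/mol leads from this step's barrier of 49.3 kcal/mol in electronic energy to 57.2 kcal/mol in free energy. The entropy term alone comes to +11.7 kcal/mol: at the saddle point two molecules move as one unit, and free motion has turned into vibration. Four in five of 74 counted steps of the class show a correction from +7.2 kcal/mol to +9.0 kcal/mol, median +8.1 kcal/mol; this step's correction lies inside that range. Adding 8.1 kcal/mol to the electronic barrier of each of these steps gave the one in free energy to within 0.9 kcal/mol in at least four cases in five: the margin to keep. The rule's answer for this step is 57.4 kcal/mol, the calculated barrier 57.2 kcal/mol; they part by 0.2 kcal/mol: inside the margin. With the geometries unchanged, a better level, ωB97M-V/def2-TZVP, gives this step an electronic barrier of 56.5 kcal/mol.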